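At the reactant end of the path stands `C[Si](C)(C)/[CH:9]=[CH:8]\[O:7][CH2:4]/[CH:1]=[CH:5]/C`, with every bond as drawn. O7 joins two arms. On one side it carries the vinyl unit C8 and C9, and C9 bears the trimethylsilyl group. On the other side it carries the methylene carbon C4, which is linked to C1, and C1 is doubly bonded to C5, the carbon with the methyl group.

The product is `C[Si](C)(C)[C@H:9]([C@@H:5](C)[CH:1]=[CH2:4])[CH:8]=[O:7]`. Reading one structure against the other gives the list of changes. C9-C5 forms. O7-C4 breaks. C8-O7 rises to a double bond, and so the ether oxygen ends as the oxygen of an aldehyde. C4-C1 rises to a double bond, which leaves C4 as a terminal methylene end. C9-C8 drops to a single bond, and C1-C5 drops to a single bond. C9 and C5 both end as stereocentres.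

The six labelled atoms are all that take part. At the transition state the reacting atoms form a ring of six atoms, and the calculation finds it in a boat shape.

Three things are open. Where do the atoms stand, and what is the energy, at the start of the stretch in which the bonds change? How high is the top of the path, and where does it lie? And which of the two bonds, the one that breaks or the one that forms, changes first?

Two conventions are needed for what comes next. For the energies, the level is B3LYP-D3(BJ)/def2-SVP in the gas phase and the energies are given in electronic energy, unless something else is named; a barrier is counted from the minimum at the reactant end of the path. For the bonds, by bond order is meant the Wiberg bond order in the IAO basis, by charge the IAO charge.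

The place to look at the start of the stretch is the pair of ends C9 and C5, which are to be joined, and the link from O7 to C4, which is to go. In the computed path, 3% into the stretch of the path in which the bonds change, the electronic energy at B3LYP-D3(BJ)/def2-SVP in the gas phase stands at 17.6 kcal/mol above the minimum at the reactant end of the path; C9-C5 is 2.84 Å long (bond order 0.02), O7-C4 is 1.50 Å long (0.86).

Next comes the top of the path. How high is it? The climb from the reactant end amounts to a barrier in electronic energy above the minimum at the reactant end of the path at B3LYP-D3(BJ)/def2-SVP in the gas phase that comes to 31.0 kcal/mol. On the same geometries, a second level yields a barrier in electronic energy above the minimum at the reactant end of the path at ωB97M-V/def2-TZVP//B3LYP-D3(BJ)/def2-SVP in the gas phase that comes to 37.7 kcal/mol.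

Where on the stretch does this top lie? According to the calculation, the transition state comes at 40% of the stretch of the path in which the bonds change.

Do the breaking and the making go side by side, or one after the other? As for the sequence, along the path O7-C4 changes before C9-C5.

What remains is the product end of the stretch. The same two pairs of atoms are worth a look there, now with the roles of bonded and unbonded exchanged, along with the energy that is still left above the starting minimum. At that end, 99% into the stretch of the path in which the bonds change, the electronic energy at B3LYP-D3(BJ)/def2-SVP in the gas phase stands at 3.7 kcal/mol above the minimum at the reactant end of the path; C9-C5 is 1.72 Å long (bond order 0.88), O7-C4 is 2.56 Å long (0.02).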